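The forecaster had the two drawn molecules, the list of bonds that change, and the question of what the saddle point looks like. It had no geometry, no energy and no bond order. Written with its labels, the reaction is `CC[C:2](C)=[N+:7]=[N-:4].CO[CH:5]=[CH2:3]>>CC[C@:2]1(C)[N:7]=[N:4][CH2:3][C@H:5]1OC`, and partner A is `CC[C:2](C)=[N+:7]=[N-:4]`, which bears C2, N4 and N7, and partner B is `[CH2:3]=[CH:5]OC`, which bears C3 and C5.

What do the drawings alone fix? C2 carries an ethyl and a methyl group. C5 carries the methoxy group, and C3 is a methylene end. C2-C5 forms and N4-C3 forms, so a ring closes. That product ring has five members and keeps a double bond between its two nitrogen atoms.

Which of the two new bonds would be the longer one at the saddle point? The forecaster reasoned that C2 and C5 are both substituted carbons, so that their bond should be slow to close. The forecaster thought that N4 and C3 are two open termini and that their bond should form more readily. It therefore expected a longer separation for C2-C5 and a shorter one for N4-C3.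

Where on the path would the saddle point lie? The forecaster reasoned that two pi bonds are traded for two sigma bonds, so that much energy should be released. From that release it expected a geometry reached before the midpoint of the path.

How high would the barrier be? The forecaster thought that both partners carry much electron density, so that the electronic push should be weak. It also expected the substituents on C2 and the methoxy group to add to the climb from the complex of the two partners.

Now the calculated geometry, starting with the carbon-carbon contact. The optimised saddle point has a C2-C5 distance of 2.21 Å at the transition state. The forecast of 2.50 Å for C2-C5 is 0.29 Å longer than the calculated value.

The nitrogen-carbon contact is the other new bond. In the same structure there is an N4-C3 distance of 2.24 Å. For this contact, the forecast of 2.20 Å for N4-C3 is 0.04 Å shorter than the calculated value and counts as a hit.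

How far have the bonds come at that point? A convention is needed here: by bond order is meant the Wiberg bond order in the IAO basis, by charge the IAO charge, at B3LYP-D3(BJ)/def2-SVP. By this count, C2-C5 has made 38% of its change in bond order at the transition state, and N4-C3 has made 34% of its change in bond order. Within the ring of five reacting atoms, on average the two forming bonds stand at 36% of their change in bond order. On the position of the saddle point, the blind forecast that the transition state would be early holds: this is an early transition state.

What remains is the height of the climb. For the energies, what follows is electronic energy at ωB97M-V/def2-TZVP on geometries from B3LYP-D3(BJ)/def2-SVP in the gas phase wherever nothing else is named, with each barrier counted from the complex of the two partners. The product end is reached with a reaction energy of -31.2 kcal/mol in electronic energy between the minima at the two ends of the path at ωB97M-V/def2-TZVP//B3LYP-D3(BJ)/def2-SVP in the gas phase. The calculation arrives at a barrier in electronic energy above the complex of the two partners at ωB97M-V/def2-TZVP//B3LYP-D3(BJ)/def2-SVP in the gas phase that comes to 21.2 kcal/mol. Against that number, the blind forecast of 19.0 kcal/mol for the barrier in electronic energy above the complex of the two partners at ωB97M-V/def2-TZVP//B3LYP-D3(BJ)/def2-SVP in the gas phase lies 2.2 kcal/mol under the calculated value.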